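A: Here is the step as drawn: `c1c([c:7](c(cc1[C@H]1Oc2c(cccc2)C(C1)=O)[N+]([O-])=O)[O-:8])OC.C=C[CH2:4][Br:9]>>C1(C[C@H](Oc2c1cccc2)c1cc([c:7]([O:8][CH2:4]C=C)c(c1)OC)[N+](=O)[O-])=O.[Br-:9]`. O8 bears the formal negative charge and sits on ring carbon C7, whose two ring neighbours carry a methoxy group and a nitro group. C4 is a methylene carbon bonded to Br9 and to a vinyl group.

B: Which bonds have to change?

A: O8-C4 forms and C4-Br9 breaks. In kind, the step is an SN2 attack on an alkyl halide by an aryloxide.

B: What would one expect from those groups?

A: The forecaster reasoned that the charge on the phenoxide oxygen spread into the ring and the nitro group, and it judged the anion a rather poor nucleophile. The neighbouring vinyl group should stabilise the transition state, and bromide should be a good leaving group. The forecaster assumed that ion-dipole attraction would bring the electronic energy of the transition state close to that of the separated partners. It reasoned that joining two species would add an entropy penalty to the free energy, and it expected a positive barrier. The forecaster judged that the stabilised phenoxide would give a fairly central transition state. It guessed lengths for both C4-Br9 and O8-C4 there.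

B: How far apart are the reacting atoms in the calculated structures?

A: The computation finds a C4-Br9 length of 1.98 Å at the path's start. Beside that stand lengths of 1.96 Å for O8-C4 and 2.60 Å for C4-Br9 in the transition structure. Beside those stands an O8-C4 distance of 1.47 Å at the path's product end. The blind forecast of 2.01 Å for O8-C4 at the transition state is 0.05 Å longer than the calculated value. For the bond to bromine, the guess of 2.33 Å for C4-Br9 is 0.27 Å shorter than the calculated value.

B: And the bond orders at the saddle point?

A: Charges and Wiberg bond orders are those of GFN2-xTB. The optimised structure shows O8-C4 with a bond order of 0.35 in the transition structure and C4-Br9 with a bond order of 0.38. The ring oxygen bond appears as C7-O8 with a bond order of 1.36.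

B: Which partner gives electrons?

A: The substrate has given up charge at the saddle point, and the allyl bromide has taken up charge at the saddle point.

B: How high is the climb?

A: Coordinates and energies were taken from OrbMol v2, a neural network potential. Gas-phase free energy (298 K and 1 atm, Grimme's treatment of low modes) is meant, measured from the separated molecules, if nothing else is said. The step carries an 18.1 kcal/mol barrier. The blind guess of 13.0 kcal/mol for the barrier lies 5.1 kcal/mol under the calculated value. The barrier is that of one initial conformer.

B: And the balance between the two sides?

A: This step has a reaction energy that comes to 4.3 kcal/mol between the isolated, relaxed molecules of the two sides. The potential imitates ωB97M-V/def2-TZVPD. The uphill reaction energy belongs to the gas phase, where nothing solvates the small halide ion; in a polar solvent such an alkylation as a rule runs downhill.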